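The groups on the reacting atoms can be read off the reaction as drawn: `C=C/[CH:4]=[N+:1](/C)[CH2-:3].C[C:6]#[CH:7]>>C=C[C@H:4]1[N:1](C)[CH2:3][C:6](C)=[CH:7]1`. As drawn, from left to right, this step is a 1,3-dipolar cycloaddition of an azomethine ylide to an alkyne. The ylide `C=C/[CH:4]=[N+:1](\[CH2-:3])C` carries a vinyl group and one hydrogen on C4, a methyl group on N1, and two hydrogens on C3; N1 bears the formal positive charge and C3 the formal negative charge. The alkyne `[CH:7]#[C:6]C`, propyne, has a methyl group on C6 and one hydrogen on C7. The product `C=C[C@@H:4]1[CH:7]=[C:6](C)[CH2:3][N:1]1C` is a neutral five-membered ring made up of N1, C3, C6, C7 and C4. Two bonds form, C4-C7 and C3-C6, and no bond breaks outright. C4-N1 drops to a single bond. C7-C6, a triple bond in the alkyne, is a double bond in the product. C4, bonded to the vinyl group, hydrogen, N1 and C7, is a stereocentre. All energies are electronic energies in the gas phase; both levels are run on one set of geometries, from B3LYP-D3(BJ)/def2-SVP; reaction energies are differences between the separate, relaxed molecules of the two sides. This step's reaction energy is -69.9 kcal/mol at B3LYP/def2-SVP and -76.1 kcal/mol at B3LYP-D3(BJ)/def2-SVP; that is a shift of -6.2 kcal/mol. Among the 482 steps counted for this class, the same change of level shifts the reaction energy by -7.4 kcal/mol in the median, by -9.2 kcal/mol to -6.0 kcal/mol in eight of ten; this step, one of those counted, lies inside that span. For a further step of this class, the reaction energy at B3LYP-D3(BJ)/def2-SVP is estimated as the one at B3LYP/def2-SVP less 7.4 kcal/mol; the margin is 1.8 kcal/mol, that span's farthest reach from its median; the margin tells how well the one level can stand in for the other in this class, not how accurate either is. This step by the rule: -69.9 kcal/mol less 7.4 kcal/mol comes to -77.3 kcal/mol; the calculation at B3LYP-D3(BJ)/def2-SVP has -76.1 kcal/mol, 1.2 kcal/mol away, inside the margin.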